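Which bonds are made and which are broken in this step, `COC(OC)[n:5]1[n:7][c:4](-c2ccccc2)[o:8][c:6]1=O>>COC(OC)[N-:5][N+:7]#[C:4]c1ccccc1.O=[C:6]=[O:8]`?

C4-O8 and N5-C6 are the two bonds that break, and the product side has no bond between atoms that are unjoined on the reactant side.

The step drawn here, read from left to right, is a loss of carbon dioxide from a 1,3,4-oxadiazol-2(3H)-one to a nitrile imine.

On the left stands one neutral molecule, built on a five-membered ring with three heteroatoms: two nitrogens and one oxygen. Within that ring, N5 is bonded to N7 and to C6, N7 to C4, and O8 bridges C4 and C6. C4-N7 is the double bond of the ring. C4 bears a phenyl group. C6 carries a carbonyl oxygen outside the ring. N5 bears a carbon that has one hydrogen and two methoxy groups.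

On the right stand two molecules. One is carbon dioxide, in which C6 is bonded to O8 and to the carbonyl oxygen. C6-O8 rises to a double bond in this step, and C6 now has a double bond on each side. The other molecule is the open-chain nitrile imine, a chain of N5, N7 and C4. In it, C4-N7 is drawn as a triple bond, with the phenyl group at the C4 end. N7 carries a formal positive charge. N5, at the other end, carries a formal negative charge and bears the carbon with the two methoxy groups.

One set of geometries, optimised at B3LYP-D3(BJ)/def2-SVP, serves both levels; a reaction energy is the difference between the separate, relaxed molecules of the two sides; all energies are electronic energies in the gas phase.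

At B3LYP/def2-SVP this step's reaction energy is 41.2 kcal/mol; at B3LYP-D3(BJ)/def2-SVP it is 45.4 kcal/mol; that is a shift of +4.2 kcal/mol.

In this class, with 111 steps counted, shifts run from +3.9 kcal/mol to +5.1 kcal/mol in eight cases of ten, with a median of +4.6 kcal/mol; among those counted, this step lies inside that span.

On a further step of the class, add 4.6 kcal/mol to its reaction energy at B3LYP/def2-SVP to estimate the one at B3LYP-D3(BJ)/def2-SVP, usually to within 0.7 kcal/mol, as far as that span reaches from the median; what the margin covers is the shift's spread among the counted steps, not the error of either level.

Applied to this step, the rule turns 41.2 kcal/mol into 45.8 kcal/mol (plus 4.6 kcal/mol); at B3LYP-D3(BJ)/def2-SVP the calculation gives 45.4 kcal/mol, 0.4 kcal/mol away, inside the margin.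

How often such an estimate holds was counted on some computed cases of the class; for further cases it may hold less often.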